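`COC(=O)[C:2]1=[C:4](F)[CH2:8][O:5][C:1](=O)[CH2:3]1`

Study note on a ring that sheds carbon dioxide. The reactant is drawn as a ring of six atoms. Going round it: C2 carries the methyl ester group and is double-bonded to C4, and C4 carries the fluorine. Next comes C8, a methylene carbon, joined to the ring oxygen O5. O5 is bonded to C1, the ring's carbonyl carbon, and C3, the second methylene carbon, links C1 back to C2. So the ester group and the fluorine sit on the two ends of the ring double bond, while the carbonyl carbon and the ring oxygen stand side by side on the opposite edge.

The step as drawn: `COC(=O)[C:2]1=[C:4](F)[CH2:8][O:5][C:1](=O)[CH2:3]1>>COC(=O)[C:2]([C:4](F)=[CH2:8])=[CH2:3].O=[C:1]=[O:5]`

As drawn, from left to right, this step is a retro-hetero-Diels-Alder loss of carbon dioxide from a 3,6-dihydro-2-pyranone to a diene.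

Reading the right-hand side, the open chain runs C8, C4, C2, C3, with the fluorine still on C4 and the ester group still on C2. C1 and O5 leave with the carbonyl oxygen. C3-C1 and C8-O5 break. C3-C2 rises to a double bond, C4-C8 rises to a double bond, O5-C1 rises to a double bond, and C2-C4 drops to a single bond.

The forecaster reasoned that both ring bonds would have to be largely broken before the diene and carbon dioxide gained their full stabilization. It concluded that the electronic barrier would have to pay for this. The forecaster judged C8-O5 to be the weaker and more polar of the two. It reasoned that cleavage there would give an allylic cation-like fragment stabilized by the vinyl fluoride (probably a mistake as regards the fluorine, which sits on the middle carbon of the allyl unit; it is the double bond that spreads the charge). It therefore expected C8-O5 to run ahead of C3-C1. The forecaster argued that the stable products would place the transition state late in terms of bond stretching, a mistaken premise, since by the Hammond postulate more stable products point to an earlier transition state. It pictured the whole change as one concerted stage.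

Things to settle on the path: where does the saddle point sit, how high does it stand, and which ring bond moves first?

Convention for everything that follows: barriers are counted from the minimum at the reactant end of the path; unless something else is named they are given in electronic energy, in the gas phase, at B3LYP-D3(BJ)/def2-SVP. For the bonds, the bond orders are of Wiberg's kind, in the IAO basis.

At each point there are two pairs of values to read: the length and bond order of C3-C1, beside the carbonyl carbon, and the same pair for C8-O5, beside the methylene carbon. Start on the climb. 27% into the stretch of the path in which the bonds change, the electronic energy at B3LYP-D3(BJ)/def2-SVP in the gas phase stands at 35.2 kcal/mol above the minimum at the reactant end of the path; C3-C1 is 1.57 Å long (bond order 0.89), C8-O5 is 1.91 Å long (0.69).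

Where does the transition state lie? The transition state comes at 52% of the stretch of the path in which the bonds change. The blind forecast that the transition state would be late does not hold: judged by how far the bond changes have come, the transition state is central.

What do the two ring bonds look like at the saddle point itself? 52% into the stretch of the path in which the bonds change, the electronic energy at B3LYP-D3(BJ)/def2-SVP in the gas phase stands at 46.6 kcal/mol above the minimum at the reactant end of the path; C3-C1 is 1.77 Å long (bond order 0.61), C8-O5 is 2.16 Å long (0.30).

Now the height of that point, first at the level of the geometry and then at the second level. The climb comes out as a 46.6 kcal/mol barrier in electronic energy above the minimum at the reactant end of the path at B3LYP-D3(BJ)/def2-SVP in the gas phase. Next to that stands a 52.9 kcal/mol barrier in electronic energy above the minimum at the reactant end of the path at ωB97M-V/def2-TZVP//B3LYP-D3(BJ)/def2-SVP in the gas phase. The barrier: the blind forecast of 42.0 kcal/mol for the barrier in electronic energy above the minimum at the reactant end of the path at B3LYP-D3(BJ)/def2-SVP in the gas phase was 4.6 kcal/mol too low.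

Do C8-O5 and C3-C1 change together or one after the other? The marker to read is where each bond reaches the middle of its own change. C8-O5 reaches half of its change at 43% of the stretch of the path in which the bonds change, and C3-C1 reaches half of its change at 60% of that stretch. As for the sequence, the blind forecast that C8-O5 would change before C3-C1 along the path holds: along the path C8-O5 changes before C3-C1. The forecast that the path would run in one stage holds: the path has a single stage.

Now the two ring bonds once more, on the far side of the saddle point. 97% into the stretch of the path in which the bonds change, the electronic energy at B3LYP-D3(BJ)/def2-SVP in the gas phase stands at 22.8 kcal/mol above the minimum at the reactant end of the path; C3-C1 is 2.31 Å long (bond order 0.09), C8-O5 is 2.45 Å long (0.02).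

The point at 97% of that stretch is not the path's end: its energy stands 24.0 kcal/mol above the minimum at the product end of the path. The calculation gives a reaction energy in electronic energy between the minima at the two ends of the path at B3LYP-D3(BJ)/def2-SVP in the gas phase that comes to -1.2 kcal/mol.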